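`C/[N:6]=[N+:5](\C)[N-:7]C(=O)C(F)(F)F.Cl[C:3]#[CH:9]>>C[N:6]1[N:5](C)[N:7](C(=O)C(F)(F)F)[C:3](Cl)=[CH:9]1`

`C/[N:6]=[N+:5](\C)[N-:7]C(=O)C(F)(F)F.C[C:3]#[CH:9]>>C[N:6]1[N:5](C)[N:7](C(=O)C(F)(F)F)[C:3](C)=[CH:9]1`

One class holds both reactions shown: taken from left to right as drawn, either one is a 1,3-dipolar cycloaddition of an azimine to an alkyne.

The chloro member and the methyl member have one and the same azimine on the left-hand side: a chain of three nitrogen atoms, N6, N5 and N7, with a methyl group on N6, a methyl group on N5 and a trifluoroacetyl group on N7. N6-N5 is drawn as a double bond, N5 carries a formal positive charge and N7 a formal negative charge. Beside it stands a terminal alkyne, whose triple bond C9-C3 joins C3 to C9, the carbon that bears hydrogen. The right-hand side of each reaction is one molecule with a ring of five atoms: N6, N5, N7, C3 and C9. Two bonds are new there, N6-C9 and N7-C3. C9-C3 is a double bond on this side, N6-N5 drops to a single bond, and both formal charges are gone. The one group that changes from member to member is the substituent on C3: a chlorine atom in the chloro member, a methyl group in the methyl member. On either side it stands on C3 itself, an atom whose bonds change: an alkyne carbon on the left-hand side, a ring carbon bonded to N7 on the right-hand side.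

A difference of 1.0 kcal/mol or less is too close to call; above that, the lower reaction energy is the more negative or less positive one; gas phase and electronic energy are common to the four reaction energies; either member's reaction energy is a difference between the separate, relaxed molecules of the two sides: right-hand side less left-hand side; structures are not part of the comparison: reactants and products are those optimised at B3LYP-D3(BJ)/def2-SVP for both levels.

At B3LYP/def2-SVP the reaction energy of the chloro member is -57.7 kcal/mol and that of the methyl member -56.6 kcal/mol: a difference of 1.1 kcal/mol, and the chloro member lies lower.

The chloro member has a reaction energy of -65.7 kcal/mol at B3LYP-D3(BJ)/def2-SVP, the methyl member one of -64.5 kcal/mol: a difference of 1.2 kcal/mol, and the chloro member lies lower.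

Subtracting the chloro member's reaction energy from the methyl member's gives the energy of a formal exchange: the methyl member's reaction forwards, the chloro member's backwards.

As the level changes, the chloro member's reaction energy shifts by -8.0 kcal/mol, the methyl member's by -7.9 kcal/mol; with its sign, the difference is +1.1 kcal/mol before and +1.2 kcal/mol after the change, 0.1 kcal/mol apart.

In this class, where 570 pairs of 377 reactions are counted, by size, reaction energies shift by 8.0 kcal/mol in the median and differences change by 0.4 kcal/mol; eight in ten differences change by no more than 0.9 kcal/mol; 460 pairs can be ranked at B3LYP/def2-SVP, and at B3LYP-D3(BJ)/def2-SVP the ranking is unchanged in 424, reversed in none and lost, as too close, in 36; this pair is part of that count.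

On a further pair from this class, carry the difference at B3LYP/def2-SVP over unchanged; eight times out of ten the difference at B3LYP-D3(BJ)/def2-SVP lies within 0.9 kcal/mol of that; in 424 of the 460 ranked pairs the lower member stays the same; one reaction energy alone shifts by 8.0 kcal/mol in the median, at least double the 0.4 kcal/mol of a difference; what is measured is the change of level, not the error of either level.

This pair's own difference changes by 0.1 kcal/mol between the two settings, within the rule's 0.9 kcal/mol; the chloro member stays the lower member, at B3LYP/def2-SVP and at B3LYP-D3(BJ)/def2-SVP.

How often such an estimate holds was counted on some computed cases of the class; for further cases it may hold less often.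

B3LYP-D3(BJ)/def2-SVP puts the reaction energies too low: on the same geometries ωB97M-V/def2-TZVP gives -63.2 kcal/mol for the chloro member and -61.5 kcal/mol for the methyl member.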